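Note to self: in `C1COC([CH2:8][OH:4])O1.CC/[CH:5]=[N:7]/C>>C1COC([CH:8]=[O:4])O1.CC[CH2:5][NH:7]C`, H8-C5 and H4-N7 form, while H8-C8 and O4-H4 break. As drawn, from left to right, this step is an uncatalysed transfer of two hydrogens from an alcohol to an imine. Start with the alcohol. C8 is a methylene carbon carrying O4, H8, one further hydrogen and a carbon of a five-membered ring. The ring is built from three carbons and two oxygens, and the carbon bonded to C8 is also bonded to both ring oxygens and to one hydrogen. O4 bears H4. Now the imine: C5 is double-bonded to N7, with an ethyl group and one hydrogen on C5 and a methyl group on N7. Neither molecule carries a formal charge as drawn. H8 passes from C8 to C5: H8-C8 breaks and H8-C5 forms. H4 passes from O4 to N7: O4-H4 breaks and H4-N7 forms. C8-O4 rises to a double bond, which makes C8 an aldehyde carbon with one hydrogen. C5-N7 drops to a single bond, and the amine has a methylene C5 between the ethyl group and N7, with N7 bearing the former H4 and the methyl group. The zero of every barrier is the separated molecules; the barriers told here are electronic energies, all at B3LYP-D3(BJ)/def2-SVP; every structure stays as optimised in the gas phase; a solvent model changes the energy alone. From the gas phase to a conductor-like polarizable continuum model of acetonitrile this step's barrier goes from 18.1 kcal/mol to 17.7 kcal/mol, a shift of -0.4 kcal/mol with the change of medium. In the class as counted, 167 steps, this change of medium moves the barrier by +1.3 kcal/mol in the median; +0.6 kcal/mol to +1.9 kcal/mol covers eight of ten steps; this step, itself counted, lies below that span. If a further step of this class is in question, the estimate of the barrier in the conductor-like model of acetonitrile is the value in the gas phase plus 1.3 kcal/mol, in most cases within 0.7 kcal/mol, the span's greatest distance from the median; the margin is as wide as the shift scatters in the class and says nothing of a model's accuracy; with 0.7 kcal/mol of margin on 1.3 kcal/mol, eight cases of ten share the sign of the shift, while its size runs from +0.6 kcal/mol to +1.9 kcal/mol. Carried out on this step, the rule gives 18.1 kcal/mol plus 1.3 kcal/mol, that is 19.4 kcal/mol, while the conductor-like model of acetonitrile gives 17.7 kcal/mol, a distance of 1.7 kcal/mol, outside the margin; with nothing added the gap would be 0.4 kcal/mol: on this step the rule does worse than leaving the barrier as it is.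

How often such an estimate holds was counted on some computed cases of the class; for further cases it may hold less often.

With the geometries unchanged, a better level, ωB97M-V/def2-TZVP, gives this step a gas-phase barrier of 28.7 kcal/mol.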